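A: Begin with what the forecaster could see: the drawn reactant `N#CC#CCO`, the drawn product `C=C=C(O)C#N`, the bonds that change, and the method to be used. It saw no energy, no length and no frequency from the calculation.

B: Then read the structures for me.

A: With labels the step is `N#C[C:1]#[C:3][CH2:2][OH:7]>>N#C[C:1](=[C:3]=[CH2:2])[OH:7]`. The hydroxyl oxygen O7 sits on the methylene carbon C2. C2 is joined to the alkyne carbon C3, and C3 to C1, which carries the cyano group. O7-C2 breaks and O7-C1 forms. The triple bond C3-C1 drops to a double bond, and C2-C3 rises to a double bond. The hydrogen on O7 stays where it is drawn.

B: So oxygen moves from one end of a three-carbon chain to the other. What ring do the reacting atoms make?

A: A ring of four atoms: O7, C2, C3 and C1.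

B: What did the forecaster make of that?

A: The forecaster reasoned that the bridging oxygen would have to keep partial bonds to two carbons that lie wide apart in an alkyne. It expected the electrons of the breaking carbon-oxygen bond to pass badly into the new one, so it expected a high barrier. The forecaster thought that the cyano group would help somewhat by drawing electron density away from C1.

B: And the position of the saddle point?

A: The forecaster judged that alcohol and allenol should be close in stability, so it expected a central transition state. Both partial bonds to oxygen should then be long and alike in length. It guessed that the forming one would be slightly the longer, because it thought the breaking bond the more firmly anchored.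

B: Now the calculation. Geometry to start with?

A: Yes, beginning with the new bond. The optimised saddle point has O7-C1 measuring 1.67 Å at the transition state. The forecast of 2.00 Å for O7-C1 was 0.33 Å too long.

B: And the bond that is given up?

A: It starts with O7-C2 measuring 1.41 Å at the reactant end of the path, and the saddle point shows O7-C2 measuring 1.72 Å at the transition state. For this second distance, the forecast of 1.95 Å for O7-C2 was 0.23 Å too long.

B: Is that structure a proper saddle point, and what moves in it?

A: It carries a single imaginary frequency of 508i cm-1. Within that mode, of the stretching of the two forming and breaking bonds in the imaginary mode, O7-C2 makes up 54%.

B: How far have the bonds changed there? Say how you count.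

A: A word on the counting: the charges are IAO charges and the bond orders are of Wiberg's kind, in the IAO basis, at B3LYP-D3(BJ)/def2-SVP. By that count O7-C1 has covered 59% of the way to its product bond order at the transition state, and O7-C2 has covered 37% of the way to its product bond order.

B: And averaged?

A: The two forming and breaking bonds have made 48% of their change in bond order on average. The computed path adds a synchronicity of 0.77 at the transition state, and the path has a single stage.

B: Where does that place the saddle point on the path?

A: On its position, the blind forecast that the transition state would be central holds: the saddle point is central.

B: Does oxygen change its charge on the way?

A: The calculation has O7 with a charge of -0.51 e at the reactant end of the path and O7 with a charge of -0.43 e at the transition state.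

B: Then the energies. Under which convention?

A: This one: what follows is electronic energy at ωB97M-V/def2-TZVP on geometries from B3LYP-D3(BJ)/def2-SVP in the gas phase wherever nothing else is named, with each barrier counted from the minimum at the reactant end of the path. From alcohol to allenol there is a reaction energy in electronic energy between the minima at the two ends of the path at ωB97M-V/def2-TZVP//B3LYP-D3(BJ)/def2-SVP in the gas phase that comes to -1.5 kcal/mol.

B: How high is the climb?

A: The four-atom ring costs a barrier of 68.4 kcal/mol in electronic energy above the minimum at the reactant end of the path at ωB97M-V/def2-TZVP//B3LYP-D3(BJ)/def2-SVP in the gas phase. The blind forecast of 58.0 kcal/mol for the barrier in electronic energy above the minimum at the reactant end of the path at ωB97M-V/def2-TZVP//B3LYP-D3(BJ)/def2-SVP in the gas phase was 10.4 kcal/mol too low.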